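`Cl/[CH:2]=[CH:9]/[CH:8]=[CH2:3].O=C[CH:7]=[CH2:1]`

Student: How high is the barrier of this cycloaddition, and how much does the answer depend on the level at which it is quoted?

Tutor: Look at the ring of atoms in which the bonds change. At the saddle point the reacting atoms C1, C7, C2, C9, C8 and C3 form a ring of six, in the exo arrangement, with the diene s-cis. The diene is `Cl/[CH:2]=[CH:9]/[CH:8]=[CH2:3]`, with chlorine on C2, and its partner is `O=C[CH:7]=[CH2:1]`, with the aldehyde group on C7. Two bonds form: C3-C1 is a new bond, and C2-C7 is a new bond. Inside the diene, C3-C8 drops to a single bond and C9-C2 drops to a single bond, while C8-C9 rises to a double bond. In the alkene partner, C1-C7 drops to a single bond. The product is `O=C[C@H:7]1[C@H:2](Cl)[CH:9]=[CH:8][CH2:3][CH2:1]1`, a cyclohexene in which the carbon with chlorine and the carbon with the aldehyde group are neighbours.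

The saddle point and the minima on both sides were optimised at B3LYP-D3(BJ)/def2-SVP; every other level is a single point on those structures. A word on conventions comes next: energies are given in electronic energy at B3LYP-D3(BJ)/def2-SVP in the gas phase, unless something else is named, and a barrier is counted from the separated molecules.

What does going from the geometry's own level to each of the others do to the barrier? Take one functional after the other, and within each one basis set after the other. In electronic energy in the gas phase, the change from B3LYP-D3(BJ)/def2-SVP to PBE0-D3(BJ)/def2-SVP//B3LYP-D3(BJ)/def2-SVP lowers the barrier, counted from the separated molecules, by 1.8 kcal/mol. With the other basis set, in electronic energy in the gas phase, the change from B3LYP-D3(BJ)/def2-SVP to PBE0-D3(BJ)/def2-TZVP//B3LYP-D3(BJ)/def2-SVP raises the barrier, counted from the separated molecules, by 1.3 kcal/mol. For the next pair of levels, in electronic energy in the gas phase, the change from B3LYP-D3(BJ)/def2-SVP to ωB97X-D/def2-SVP//B3LYP-D3(BJ)/def2-SVP raises the barrier, counted from the separated molecules, by 4.4 kcal/mol. Finally, in electronic energy in the gas phase, the change from B3LYP-D3(BJ)/def2-SVP to ωB97X-D/def2-TZVP//B3LYP-D3(BJ)/def2-SVP raises the barrier, counted from the separated molecules, by 8.2 kcal/mol.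

And how high is the barrier itself at each of them? In the same order of levels, keeping the structures of the saddle point and of the minima on both sides as B3LYP-D3(BJ)/def2-SVP gave them, the barrier in electronic energy above the separated molecules in the gas phase is 9.4 kcal/mol at B3LYP-D3(BJ)/def2-SVP, 7.6 kcal/mol at PBE0-D3(BJ)/def2-SVP, 10.7 kcal/mol at PBE0-D3(BJ)/def2-TZVP, 13.8 kcal/mol at ωB97X-D/def2-SVP and 17.6 kcal/mol at ωB97X-D/def2-TZVP.

What about the energy set free once the ring has closed? At the geometry's own level the calculation gives a reaction energy of -45.4 kcal/mol in electronic energy between the separate, relaxed molecules of the two sides at B3LYP-D3(BJ)/def2-SVP in the gas phase. Next comes a reaction energy of -55.2 kcal/mol in electronic energy between the separate, relaxed molecules of the two sides at PBE0-D3(BJ)/def2-SVP//B3LYP-D3(BJ)/def2-SVP in the gas phase. Beside it stands a reaction energy of -48.0 kcal/mol in electronic energy between the separate, relaxed molecules of the two sides at PBE0-D3(BJ)/def2-TZVP//B3LYP-D3(BJ)/def2-SVP in the gas phase. The fourth entry is a reaction energy of -52.5 kcal/mol in electronic energy between the separate, relaxed molecules of the two sides at ωB97X-D/def2-SVP//B3LYP-D3(BJ)/def2-SVP in the gas phase. The series closes with a reaction energy of -44.5 kcal/mol in electronic energy between the separate, relaxed molecules of the two sides at ωB97X-D/def2-TZVP//B3LYP-D3(BJ)/def2-SVP in the gas phase.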